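Which bonds have to be made and broken in `C[NH:4][CH3:8].CC(N)[CH:7]=[CH2:6]>>C[N:4]=[CH2:8].CC(N)[CH2:7][CH3:6]`, and how far is the barrier of this step corrected?

Sorted by what happens to the bonds, this step stands with steps that start from two molecules, from a public data set, recomputed at one level, in which likewise two carbon-hydrogen bonds form, a carbon-hydrogen bond breaks, a hydrogen-nitrogen bond breaks, a carbon-nitrogen single bond becomes a double bond and a carbon-carbon double bond becomes a single bond. The sorting looks at the changing bonds and at which of them share an atom, at nothing beyond in the molecules; the members hold up to 10 non-hydrogen atoms.

The bonds to make are C6-H8 and C7-H4, and the bonds to break are C8-H8 and N4-H4. Beside these four, C8-N4 rises to a double bond and C7-C6 drops to a single bond. The two starting molecules are dimethylamine, `C[NH:4][CH3:8]`, and an unsaturated primary amine, `[CH2:6]=[CH:7]C(C)N`. In dimethylamine, N4 carries H4, the methyl carbon C8 and a second methyl group, and C8 carries H8 and two further hydrogens. In the unsaturated amine, C6 is the methylene end of the carbon-carbon double bond. C7, the inner carbon of that double bond, carries one hydrogen and is joined to a carbon that bears a methyl group, an amino group and a hydrogen. The two hydrogens that leave, H4 and H8, sit on neighbouring atoms, N4 and C8; the two carbons that receive them, C7 and C6, are neighbours as well. At the saddle point the reacting atoms H4, N4, C8, H8, C6 and C7 form a ring of six atoms. New in the products are the carbon-nitrogen double bond of the imine `[CH2:8]=[N:4]C`, and the saturated chain of the amine `[CH3:6][CH2:7]C(C)N`, in which C7 is a methylene carbon bearing the former H4 and C6 a methyl carbon bearing H8.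

One level throughout, B3LYP-D3(BJ)/def2-SVP, geometries and harmonic frequencies included; 298.15 K, ideal gases at 1 atm each; in this class two molecules meet at the saddle point; each barrier is taken from the separated molecules. A free energy of activation holds more than the electronic barrier: the changes in zero-point energy and thermal enthalpy, and the entropy change times minus the temperature. +8.3 kcal/mol: that is the correction of this step, whose barrier is 34.1 kcal/mol in electronic energy and 42.4 kcal/mol in free energy. At the saddle point the two partners travel and tumble as one body; the free motion that is lost shows in the entropy term, +12.7 kcal/mol by itself. +8.4 kcal/mol is the median correction over 51 of the class's steps, and +7.5 kcal/mol to +9.2 kcal/mol holds four in five of them; the step told here lies inside that range. With 8.4 kcal/mol added, the electronic barrier met the barrier in free energy within 0.9 kcal/mol in at least four of five counted steps; the same serves for a further step of the class. For this step the sum is 42.5 kcal/mol, the computed barrier 42.4 kcal/mol: a gap of 0.1 kcal/mol, inside the margin.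

How often such an estimate holds was counted on some computed cases of the class; for further cases it may hold less often.

B3LYP-D3(BJ)/def2-SVP puts this step's electronic barrier too low: on the same geometries ωB97M-V/def2-TZVP gives 43.9 kcal/mol.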